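`Fc1ccc([C:8]#[N+:9][O-:3])cc1.C[C:7]#[C:4]CO`

Five atoms form the ring in which the bonds change: C8, N9 and O3 of the nitrile oxide `[O-:3][N+:9]#[C:8]c1ccc(F)cc1`, and C4 and C7 of the alkyne `C[C:7]#[C:4]CO`. In the nitrile oxide, C8 carries the fluorophenyl ring and is triply bonded to N9, which bears a formal positive charge; N9 is bonded to O3, which bears a formal negative charge. In the alkyne, C7 carries the methyl group and C4 carries the hydroxymethyl group, and a triple bond joins the two. C8 and O3 are the two ends of the nitrile oxide that take up new bonds, and the alkyne offers C7 and C4. Two bonds form on either path, and the two paths differ in the pairing of these ends.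

On path 1, C8-C7 forms and O3-C4 forms: `Fc1ccc([C:8]#[N+:9][O-:3])cc1.C[C:7]#[C:4]CO>>C[c:7]1[c:8](-c2ccc(F)cc2)[n:9][o:3][c:4]1CO`. In the product `C[c:7]1[c:8](-c2ccc(F)cc2)[n:9][o:3][c:4]1CO`, the methyl group stands on the ring carbon beside C8, and the hydroxymethyl group stands on the ring carbon bonded to O3. On path 2, C8-C4 forms and O3-C7 forms: `Fc1ccc([C:8]#[N+:9][O-:3])cc1.C[C:7]#[C:4]CO>>C[c:7]1[o:3][n:9][c:8](-c2ccc(F)cc2)[c:4]1CO`. The product `C[c:7]1[o:3][n:9][c:8](-c2ccc(F)cc2)[c:4]1CO` has the two groups exchanged, with the hydroxymethyl group on C4 beside C8 and the methyl group on C7 beside O3. Both products are isoxazoles, and C8-N9 and C4-C7, triple as drawn in the reactants, end as bonds of that ring.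

How far have the new bonds come at each transition state? How high is each barrier? Which pairing has the barrier of lesser height? And where do the two transition states differ in charge?

Charges are IAO charges and bond orders are Wiberg bond orders in the IAO basis, at B3LYP-D3(BJ)/def2-SVP. Take path 1: C8-C7 has made 23% of its change in bond order at the transition state of path 1, and O3-C4 has made 17% of its change in bond order. Take path 2 in the same way: C8-C4 has made 21% of its change in bond order at the transition state of path 2, and O3-C7 has made 17% of its change in bond order. As for the position of these structures along the reaction coordinate, the transition state is early in both paths.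

The heights come next, and they need a convention: energies are given in electronic energy at ωB97M-V/def2-TZVP//B3LYP-D3(BJ)/def2-SVP in the gas phase, unless something else is named, and a barrier is counted from the separated molecules. With the two paths side by side, from path 1 to path 2 the barrier in electronic energy above the separated molecules at ωB97M-V/def2-TZVP//B3LYP-D3(BJ)/def2-SVP in the gas phase goes up by 1.4 kcal/mol, from 13.4 kcal/mol to 14.8 kcal/mol. On this comparison, path 1 is favoured over path 2, of the paths computed.

The two product sides are a separate question, as the groups stand on different ring carbons. Here the reaction energy in electronic energy between the separate, relaxed molecules of the two sides at ωB97M-V/def2-TZVP//B3LYP-D3(BJ)/def2-SVP in the gas phase on path 1, -82.5 kcal/mol, is higher than that on path 2, -86.1 kcal/mol.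

What sets the two transition states apart in charge? Both contain the same nitrile oxide atoms, and the question can start at its oxygen end. At that atom, the charge on O3 at the transition state of path 2, -0.32 e, is more positive than that at the transition state of path 1, -0.35 e. At the carbon end, the charge on C8 at the transition state of path 1, 0.04 e, and that at the transition state of path 2, 0.02 e, are about the same. The alkyne carbons have different partners on the two paths: C7 meets C8 on path 1 and O3 on path 2, and C4 meets O3 on path 1 and C8 on path 2. Path 1 shows a charge of -0.07 e on C7 at the transition state of path 1 and a charge of -0.02 e on C4. Path 2 shows a charge of 0.01 e on C7 at the transition state of path 2 and a charge of -0.13 e on C4.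

One further pair of barriers remains: the barrier in electronic energy above the separated molecules at B3LYP-D3(BJ)/def2-SVP in the gas phase on path 2, 11.1 kcal/mol, is higher than that on path 1, 8.8 kcal/mol.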